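The forecaster had before it only the two drawn reactants, the drawn product, the list of bonds that change, and the level and medium of the calculation to come. It saw no energy, no distance and no bond order. The whole reaction is `COC/[CH:6]=[CH:9]/[CH:3]=[CH2:7].N#C/[CH:1]=[CH:5]/C#N>>COC[C@@H:6]1[CH:9]=[CH:3][CH2:7][C@@H:1](C#N)[C@@H:5]1C#N`. What the drawings show is quickly said. In the calculation's naming, partner A is `[CH2:7]=[CH:3]/[CH:9]=[CH:6]/COC`, which bears C3, C6, C7 and C9, and partner B is `N#C/[CH:1]=[CH:5]/C#N`, which bears C1 and C5. The four labelled carbons of partner A make up a chain of two conjugated double bonds, with a methoxymethyl group on C6 and a plain methylene end at C7. The two labelled carbons of partner B are joined by a double bond, and each of them carries one cyano group, the two groups standing trans. In the product the new bonds C7-C1 and C6-C5 close a six-membered carbocycle, and the one ring double bond that remains lies between C3 and C9.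

From this the forecaster reasoned toward four commitments. It thought that the pairing of a weakly releasing substituent on one partner with two cyano groups on the other should bring the barrier down relative to an unsubstituted pair. The forecaster assumed an electronic barrier typical of an activated cycloaddition, and it reasoned that bringing two molecules together would add an entropic penalty on top. On the geometry, the forecaster argued that any imbalance between the two new bonds would have to come from partner A, since the two carbons of partner B carry the same group. It expected the bond at the substituted terminus to be the longer of the two at the saddle point, and it expected the bond at the methylene end to be the shorter. The forecaster judged from such forming distances and an only partly rehybridised chain that the transition state would be central.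

The geometry of the saddle point comes first. The reacting atoms form a ring of six atoms there. At the methylene end, the optimised structure has C7-C1 at 2.26 Å at the transition state, against C7-C1 at 1.55 Å at the product end of the path. On this distance, the blind forecast of 2.17 Å for C7-C1 at the transition state was 0.09 Å too short, which counts as a hit. At the terminus that bears the methoxymethyl group, the same structure shows C6-C5 at 2.25 Å, and the finished bond is found with C6-C5 at 1.56 Å at the product end of the path. The blind forecast of 2.38 Å for C6-C5 at the transition state was 0.13 Å too long, which counts as a hit. Set side by side, C7-C1 at the transition state, 2.26 Å, and C6-C5, 2.25 Å, are about the same.

How the electrons have moved at this point needs a definition: charges are IAO charges and bond orders are Wiberg bond orders in the IAO basis. With that in hand, the bond order of C7-C1 at the transition state, 0.35, and that of C6-C5, 0.33, are about the same. The carbon chain of partner A can be read in the same way: the analysis yields a C7-C3 bond order of 1.50 at the transition state, a C9-C6 bond order of 1.46 and a C3-C9 bond order of 1.39. Within partner B there is a C1-C5 bond order of 1.38. Between the two molecules, partner A has given up 0.20 e of charge at the transition state. The orbital energies of the separate molecules go with that direction, because the gap from the HOMO of partner A to the LUMO of partner B at B3LYP-D3(BJ)/def2-SVP, 3.1 eV, is smaller than the gap from the HOMO of partner B to the LUMO of partner A at B3LYP-D3(BJ)/def2-SVP, 7.5 eV.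

The question of the course of the path is settled by following it from the saddle point to both sides: along the path the bonds change in one stage, and along the path C7-C1 and C6-C5 change together. Expressed as progress, the two forming bonds have made 35% of their change in bond order on average at the transition state. As to where the saddle point lies between the two ends, the blind forecast that the transition state would be central does not hold: the transition state is early.

The energies remain, and their convention has to be stated once: barriers are counted from the separated molecules; unless something else is named they are given in free energy (harmonic, 1 atm), in the gas phase, at B3LYP-D3(BJ)/def2-SVP. The climb can be taken apart in electronic terms. Bending the two molecules into their saddle-point shapes has its price, and the electronic distortion energy of partner B at B3LYP-D3(BJ)/def2-SVP in the gas phase, 10.2 kcal/mol, is smaller than that of partner A, 20.9 kcal/mol. Against this stands an electronic interaction energy of -24.2 kcal/mol between the two distorted partners at the transition state at B3LYP-D3(BJ)/def2-SVP in the gas phase. What is left is a 7.0 kcal/mol barrier in electronic energy above the separated molecules at B3LYP-D3(BJ)/def2-SVP in the gas phase. A continuum of acetonitrile was tried as well: going from the gas phase to the SMD (solvation model based on density) continuum model of acetonitrile at B3LYP-D3(BJ)/def2-SVP, in electronic energy, moves the barrier, counted from the separated molecules, by 0.6 kcal/mol, which counts as about the same. For the reaction as a whole the calculation finds a reaction energy in free energy (harmonic, 1 atm) between the separate, relaxed molecules of the two sides at B3LYP-D3(BJ)/def2-SVP in the gas phase that comes to -27.0 kcal/mol. Other functionals on the same structures give a 23.8 kcal/mol barrier in free energy (harmonic, 1 atm) above the separated molecules at M06-2X/6-31G(d)//B3LYP-D3(BJ)/def2-SVP in the gas phase and a 25.8 kcal/mol barrier in free energy (harmonic, 1 atm) above the separated molecules at ωB97X-D/def2-SVP//B3LYP-D3(BJ)/def2-SVP in the gas phase. At the level of the geometry itself the saddle point stands at a 22.0 kcal/mol barrier in free energy (harmonic, 1 atm) above the separated molecules at B3LYP-D3(BJ)/def2-SVP in the gas phase. Here the blind forecast of 29.0 kcal/mol for the barrier in free energy (harmonic, 1 atm) above the separated molecules at B3LYP-D3(BJ)/def2-SVP in the gas phase was 7.0 kcal/mol too high.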